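I start with what is drawn. `FC(F)(F)[C:7]([CH:4]=[C:1]=[O:9])=[O:2]` has a trifluoromethyl group on C7. C7 is a carbonyl carbon, and O2 is its oxygen. C7 is also bonded to C4, which carries one hydrogen. C4 is double bonded to C1, the ketene carbon, and C1 holds O9. The other molecule is `Fc1ccc([C:6]#[CH:5])cc1`. Its triple bond joins C5 and C6. C5 carries a hydrogen. C6 carries the fluorophenyl ring.

Now the ends. O2 and C1 are the two termini of the four-atom chain O2, C7, C4, C1. C5 and C6 are the two-atom partner. Each product is drawn as a six-membered ring. The alkyne can be placed in two ways, and that is the fork.

On the substituted carbon at acyl oxygen path, O2-C6 forms and C1-C5 forms, giving `[O:9]=[c:1]1[cH:5][c:6](-c2ccc(F)cc2)[o:2][c:7](C(F)(F)F)[cH:4]1`. On the substituted carbon at ketene carbon path, O2-C5 forms and C1-C6 forms, giving `[O:9]=[c:1]1[cH:4][c:7](C(F)(F)F)[o:2][cH:5][c:6]1-c1ccc(F)cc1`. The remaining changes are shared. C7-C4 rises to a double bond. O2-C7 drops to a single bond. C4-C1 drops to a single bond. C5-C6 drops to a double bond.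

Before I touch an energy, I hear out the forecast made from the structures alone. The forecaster reasoned that C1 would be the strongly electrophilic site. The forecaster reasoned that O2 would be the nucleophilic terminus. It thought that C5 would be the more nucleophilic end of the alkyne. Attack of C5 on C1 should leave positive character on C6, and the aryl ring should stabilize it there. The forecaster argued that the other path would put positive character on C5, which would have no stabilizing group. The forecaster expected that the substituted carbon at acyl oxygen path would have the lower barrier, and it guessed a figure for the gap.

Now I need energies: the level is ωB97M-V/def2-TZVP//B3LYP-D3(BJ)/def2-SVP in the gas phase and the energies are given in electronic energy, unless something else is named; a barrier is counted from the separated molecules. On the order of the two barriers, the blind forecast that the substituted carbon at acyl oxygen path would have the lower barrier holds: the barrier in electronic energy above the separated molecules at ωB97M-V/def2-TZVP//B3LYP-D3(BJ)/def2-SVP in the gas phase on the substituted carbon at ketene carbon path, 23.7 kcal/mol, is higher than that on the substituted carbon at acyl oxygen path, 14.1 kcal/mol. The blind forecast of 4.0 kcal/mol for the gap by which the substituted carbon at acyl oxygen path would lie below the other, both barriers taken in electronic energy above the separated molecules at ωB97M-V/def2-TZVP//B3LYP-D3(BJ)/def2-SVP in the gas phase, came out 5.6 kcal/mol too small.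

I commit to the comparison of the two paths. The substituted carbon at acyl oxygen path is favoured over the substituted carbon at ketene carbon path, of the paths computed: the barrier in electronic energy above the separated molecules at ωB97M-V/def2-TZVP//B3LYP-D3(BJ)/def2-SVP in the gas phase of the substituted carbon at ketene carbon path lies 9.6 kcal/mol above that of the substituted carbon at acyl oxygen path.

Next I look at the products of the two paths. The reaction energy in electronic energy between the separate, relaxed molecules of the two sides at ωB97M-V/def2-TZVP//B3LYP-D3(BJ)/def2-SVP in the gas phase on the substituted carbon at ketene carbon path, -54.8 kcal/mol, is higher than that on the substituted carbon at acyl oxygen path, -57.6 kcal/mol.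

Now I go inside each transition state. Bond orders are Wiberg bond orders in the IAO basis, at B3LYP-D3(BJ)/def2-SVP. I take the substituted carbon at acyl oxygen path. C1-C5 is further along than O2-C6 at the transition state of the substituted carbon at acyl oxygen path. In figures, C1-C5 stands at 39% of its change in bond order at the transition state of the substituted carbon at acyl oxygen path, and O2-C6 stands at 0% of its change in bond order.

I turn to the substituted carbon at ketene carbon path. Here O2-C5 stands at 23% of its change in bond order at the transition state of the substituted carbon at ketene carbon path, and C1-C6 stands at 29% of its change in bond order.

Where do the two saddle points stand on their paths? The transition state is early in both paths.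

I set them side by side. What share of the bond making has each done? The mean share of their change in bond order that the two forming bonds have made at the transition state of the substituted carbon at ketene carbon path, 26%, is larger than that at the transition state of the substituted carbon at acyl oxygen path, 20%. And the synchronicity? The synchronicity at the transition state of the substituted carbon at ketene carbon path, 0.87, is larger than that at the transition state of the substituted carbon at acyl oxygen path, 0.02.

One pair of barriers remains to be read. The barrier in electronic energy above the separated molecules at B3LYP-D3(BJ)/def2-SVP in the gas phase on the substituted carbon at acyl oxygen path, 6.2 kcal/mol, is lower than that on the substituted carbon at ketene carbon path, 16.0 kcal/mol.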